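Next to the metal in this alkyl nickel bromide complex stand the groups of the drawing: `[Ni:5]([Br:4])([CH2:1][CH2:6]c1ccc(CN2CC(N(C2=O)C2CCCCC2)=O)cc1)<-[P:3](C)(C)C>>[NiH:5]<-1(<-[P:3](C)(C)C)(<-[CH:6](=[CH2:1]1)c1ccc(CN2C(=O)N(C(=O)C2)C2CCCCC2)cc1)[Br:4]`. At the start Ni5 carries trimethylphosphine and bromide. The alkyl chain is bonded to Ni5 through C1; C6 carries a benzene ring, and a methylene group links that ring to a nitrogen of a five-membered hydantoin ring, whose other nitrogen bears a cyclohexyl group. As drawn, the step is a beta-hydride elimination at nickel. In the drawing Ni5-H6 forms, and C6-H6 breaks; C6 joins Ni5 as part of the bound alkene. Both energies and geometries come from the neural network potential OrbMol v2. The drawing leaves it out, but at the start H6 and C6 are already held by Ni5, an agostic contact.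

The forecaster saw the drawing, the kind of step, the method and a note on the starting form, and no number. The forecaster read the metal as a neutral, formally divalent, low-coordinate centre with an effectively vacant site, into which the chain had folded, and it judged that most of the reorganisation was paid for before the step began. It found no ligand that had to leave or rotate far, and it considered the new hydride comfortable facing the weak bromide donor rather than the strongly donating phosphine. It took the aryl group on C6 as a modest help, stabilising the developing alkene and letting C6 give up H6 with some partial positive character, though the added crowding at that carbon limited the gain. It reasoned that the distant ring system with the cyclohexyl group was a spectator, apart from small dispersion contacts. It pictured a low barrier on a first-row metal that holds hydrogen well, with the cost lying mostly in stretching C6-H6 and giving up the contact held at the start. It placed the saddle fairly late in terms of the metal-hydrogen bond, with Ni5-H6 already well on its way towards the hydride.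

At the start C1 stands across Ni5 from P3, at the end the former H6 from Br4, and no rearranged form was examined. Along the path the bonds at Ni5 read as follows. Ni5-H6 is 1.60 Å in the first minimum, 1.44 Å at the transition state and 1.44 Å in the second minimum. In the first minimum C6-H6 is 1.23 Å. Ni5-C6 is 2.08 Å in the first minimum. In the first minimum Ni5-C1 is 1.89 Å, at the saddle point 2.00 Å. C1-C6 stands at 1.40 Å in the transition structure, against 1.47 Å in the first minimum and 1.36 Å in the second minimum. In the first minimum Ni5-P3 is 2.23 Å, at the transition state 2.18 Å, in the second minimum 2.13 Å. Ni5-Br4 runs from 2.29 Å through 2.34 Å at the transition state to 2.37 Å. No length is given for C6-H6 at the saddle point, where the method is less sure. The guess for Ni5-H6 at the saddle point, 1.47 Å, turned out 0.03 Å too long. OrbMol v2 approximates ωB97M-V/def2-TZVPD; a small network trained at that level on similar steps corrected the electronic energies. All three points were computed with paired spins, as a singlet. Values are gas-phase electronic energy, measured from the first minimum, save where noted. The step passes over an activation barrier of 1.2 kcal/mol in electronic energy. One starting conformer lies behind the barrier. The guess for the barrier in electronic energy, 7.0 kcal/mol, was 5.8 kcal/mol too high. The end lies at -0.9 kcal/mol in electronic energy against the start, which counts as level. In free energy at 298 K the end lies at -1.1 kcal/mol against the start. The same saddle point carries 1.1 kcal/mol as the free energy of activation at 298 K and one atmosphere (Grimme's treatment of low modes). The thermal terms come from the uncorrected potential. Electronic energies contain no zero-point energy, while a hydrogen moves in this step. With zero-point energy the forward barrier lies under one kcal/mol. One barrier of the step, forward or back, is near the method's error. Only this step of the cycle was calculated.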